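`COc1cccc([C@@H:6]2[CH:9]=[CH:4][CH2:3]2)c1`

Reading the groups straight off the drawing: a phenyl ring carrying a methoxy group sits on C6, and C9, C4 and C3 carry hydrogens alone. As drawn: `COc1cccc([C@@H:6]2[CH:9]=[CH:4][CH2:3]2)c1>>COc1cccc(/[CH:6]=[CH:9]/[CH:4]=[CH2:3])c1`. The step drawn here, read from left to right, is an electrocyclic ring opening of a cyclobutene. The reactant's carbocycle has four carbons and one double bond. Going round it, C6 carries the aryl group and one hydrogen, and it is bonded to C9 and to C3. C9 carries one hydrogen and is double-bonded to C4. C4 also carries one hydrogen and is bonded to C3. C3 is a methylene carbon, and its bond to C6 closes the ring. C6 and C3 are therefore the two saturated ring carbons, while C9 and C4 are the two alkene carbons. C6 is also the one stereocentre of the molecule, drawn with a defined configuration. On the aryl ring, the methoxy group stands meta to the carbon joined to C6, with one ring carbon between the two substituted positions. Reactant and product are isomers, and the aryl ring and its methoxy group come through as drawn. One bond breaks, C6-C3, and no bond forms between atoms that were unconnected. C6-C9 rises to a double bond. C4-C3 rises to a double bond. C9-C4 drops to a single bond. The product is an open-chain diene, with the aryl group on C6 at one end of the chain and a methylene end at C3. The new double bond C6-C9 is drawn trans, with the aryl group and C4 on opposite sides of it, and C6 is no longer a stereocentre. B3LYP-D3(BJ)/def2-SVP, gas phase, for energies, geometries and harmonic frequencies alike; in this class one molecule passes through the saddle point, and both barriers count from the reactant at its lowest located minimum. Vibrations keep half a quantum each even at absolute zero: the zero-point energy; its change on the way to the saddle point goes into the barrier. In electronic energy 27.3 kcal/mol, with zero-point energy 25.7 kcal/mol: this reaction's correction comes to -1.6 kcal/mol. In the 208 reactions counted for this class the median correction is -1.8 kcal/mol, four in five from -2.1 kcal/mol to -1.6 kcal/mol. Among these reactions a correction of -1.8 kcal/mol brought the electronic barrier to the one with zero-point energy, within a margin of 0.3 kcal/mol, in at least four cases in five. 27.3 kcal/mol less 1.8 kcal/mol leaves 25.5 kcal/mol; computed: 25.7 kcal/mol; the gap, 0.2 kcal/mol, lies inside the margin.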